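`Cl[C:10]1=[C:7](Cl)[C:8](=[O:1])[C:5](=[O:4])[O:9]1>>[O+:4]#[C-:5].Cl[C:10](=[O:9])[C:7](Cl)=[C:8]=[O:1]`

`CC(=O)c1ccc([C:10]2=[C:7](Cl)[C:8](=[O:1])[C:5](=[O:4])[O:9]2)cc1>>CC(=O)c1ccc([C:10]([C:7](Cl)=[C:8]=[O:1])=[O:9])cc1.[C-:5]#[O+:4]`

As drawn, from left to right, either reaction is a loss of carbon monoxide from a furan-2,3-dione to an alpha-oxoketene.

Both reactants are built on the same five-membered ring of four carbon atoms and one oxygen atom, with one ring double bond and two adjacent carbonyl groups. Going round the ring from the oxygen, O9 is bonded to the lactone carbonyl carbon C5, which bears O4; C5 is bonded to the ketone carbon C8, which bears O1; C8 is bonded to C7, which carries a chlorine atom in both members; and C7 is joined by the ring double bond to C10, which is bonded to O9. Two bonds break, O9-C5 and C5-C8; no bond forms between atoms that were apart. Both broken bonds end at C5, so C5 leaves the ring with O4. O9-C10 rises to a double bond, C7-C10 drops to a single bond, C8-C7 rises to a double bond, and C5-O4 rises to a triple bond. The one group that differs stands on C10: the chloro member has a chlorine atom there, the 4-acetylphenyl member a benzene ring bonded through one carbon, with an acetyl group at the position opposite that carbon. C10 is an end of neither breaking bond; it is next to O9, which is. The products are carbon monoxide, from C5 and O4, and an open-chain alpha-oxoketene, in which C10 is a carbonyl carbon bearing the varied group and bonded to C7, and C7 carries its chlorine within the ketene unit of C7, C8 and O1.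

The zero of both barriers is the reactant at its lowest located minimum; two barriers that lie 1.0 kcal/mol or less apart count as too close to call; the kind of energy and the medium stay the same throughout: electronic energy, in the gas phase; no structure is optimised anew for either level: the geometries are those of B3LYP-D3(BJ)/def2-SVP. At B3LYP-D3(BJ)/def2-SVP the calculation gives 21.6 kcal/mol for the chloro member and 35.0 kcal/mol for the 4-acetylphenyl member; the gap is 13.4 kcal/mol, and the lower barrier is the chloro member's. At B3LYP-D3(BJ)/def2-TZVP the barrier is 19.1 kcal/mol for the chloro member and 31.3 kcal/mol for the 4-acetylphenyl member, a gap of 12.2 kcal/mol with the chloro member as the lower. With the change of level the chloro member's barrier moves by -2.5 kcal/mol and the 4-acetylphenyl member's by -3.7 kcal/mol; taken as the 4-acetylphenyl member's barrier less the chloro member's, the gap is +13.4 kcal/mol at B3LYP-D3(BJ)/def2-SVP and +12.2 kcal/mol at B3LYP-D3(BJ)/def2-TZVP, a move of 1.2 kcal/mol. For the 345 pairs counted in this class, which 238 reactions make up, a barrier's move has a median size of 3.4 kcal/mol, a gap's move one of 0.2 kcal/mol, and eight of ten gaps move by no more than 0.7 kcal/mol; among the 196 pairs with a called gap at B3LYP-D3(BJ)/def2-SVP the order is the same at B3LYP-D3(BJ)/def2-TZVP for 179, the other way round for none and too close to call for 17; the count holds this pair too. With a further pair of the class in view, the gap at B3LYP-D3(BJ)/def2-TZVP is usually found within 0.7 kcal/mol of the gap at B3LYP-D3(BJ)/def2-SVP; a barrier by itself moves by 3.4 kcal/mol in the median, at least twice as far as a gap (0.2 kcal/mol); how true either level is lies outside these numbers. Here the gap moves by 1.2 kcal/mol and so lies beyond the 0.7 kcal/mol that eight of ten keep; and the order stands: the lower barrier is the chloro member's at B3LYP-D3(BJ)/def2-SVP and at B3LYP-D3(BJ)/def2-TZVP.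

How often such an estimate holds was counted on some computed cases of the class; for further cases it may hold less often.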